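`Cl/[CH:5]=[CH:3]\[CH:9]=[CH2:1].O=C1C=C(Cl)C(=O)[CH:2]=[CH:8]1`

Six carbon atoms make up the ring in which everything happens at the saddle point: C1, C9, C3 and C5 from the diene, C2 and C8 from the quinone. The diene is `Cl/[CH:5]=[CH:3]\[CH:9]=[CH2:1]`, a butadiene with a chlorine on C5. Its partner is `O=C1C=C(Cl)C(=O)[CH:2]=[CH:8]1`, a six-membered ring with two carbonyl groups and two ring double bonds. One of these double bonds bears a chlorine; the other, C2-C8, bears only hydrogens, and that is the one that reacts.

Reading the product `O=C1C=C(Cl)C(=O)[C@H:2]2[CH2:1][CH:9]=[CH:3][C@@H:5](Cl)[C@@H:8]12` against the starting materials gives the bookkeeping. C1-C2 forms and C5-C8 forms, and these two new bonds join the methylene end of the diene to C2 and the chlorinated end to C8. C1-C9 drops to a single bond, C3-C5 drops to a single bond, and C2-C8 drops to a single bond as well. C9-C3, the middle bond of the diene, rises to a double bond. The result is a new cyclohexene fused to the old ring along C2-C8, with the chlorine on C5 next to the ring junction. The approach studied is the exo one.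

For somebody who wants to use a computed barrier, the questions are practical. How high is the climb to this saddle point? How does the figure differ when the energy is taken again at other levels? And what does the dispersion term contribute to it?

The ground rules come before any energy: the level is B3LYP-D3(BJ)/def2-SVP in the gas phase and the energies are given in electronic energy, unless something else is named; a barrier is counted from the separated molecules.

For the exo approach of the two molecules, with the saddle point and the minima on both sides kept as optimised at B3LYP-D3(BJ)/def2-SVP, the barrier in electronic energy above the separated molecules in the gas phase comes to 14.6 kcal/mol at B3LYP-D3(BJ)/def2-SVP, 27.7 kcal/mol at B3LYP/def2-SVP, 15.4 kcal/mol at B3LYP-D3(BJ)/6-31G(d), 19.0 kcal/mol at B3LYP-D3(BJ)/def2-TZVP and 18.9 kcal/mol at M06-2X/6-311+G(d,p).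

The energy of the whole step is a separate matter. At the geometry's own level, the calculation gives a reaction energy in electronic energy between the separate, relaxed molecules of the two sides at B3LYP-D3(BJ)/def2-SVP in the gas phase that comes to -43.2 kcal/mol. With the dispersion term left out, the same step has a reaction energy in electronic energy between the separate, relaxed molecules of the two sides at B3LYP/def2-SVP//B3LYP-D3(BJ)/def2-SVP in the gas phase that comes to -31.8 kcal/mol. Next in the list of basis sets comes a reaction energy in electronic energy between the separate, relaxed molecules of the two sides at B3LYP-D3(BJ)/6-31G(d)//B3LYP-D3(BJ)/def2-SVP in the gas phase that comes to -41.4 kcal/mol. After that stands a reaction energy in electronic energy between the separate, relaxed molecules of the two sides at B3LYP-D3(BJ)/def2-TZVP//B3LYP-D3(BJ)/def2-SVP in the gas phase that comes to -34.3 kcal/mol. The last of the five levels yields a reaction energy in electronic energy between the separate, relaxed molecules of the two sides at M06-2X/6-311+G(d,p)//B3LYP-D3(BJ)/def2-SVP in the gas phase that comes to -44.8 kcal/mol.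

Now the shifts in the barrier, in the same order of levels. As for the dispersion term, at B3LYP-D3(BJ)/def2-SVP, in electronic energy, the D3(BJ) dispersion term lowers the barrier, counted from the separated molecules, by 13.1 kcal/mol. Set against B3LYP-D3(BJ)/def2-SVP, B3LYP-D3(BJ)/6-31G(d)//B3LYP-D3(BJ)/def2-SVP moves the barrier, counted from the separated molecules, by 0.8 kcal/mol, which counts as about the same, both in electronic energy in the gas phase. Set against B3LYP-D3(BJ)/def2-SVP, B3LYP-D3(BJ)/def2-TZVP//B3LYP-D3(BJ)/def2-SVP raises the barrier, counted from the separated molecules, by 4.4 kcal/mol, both in electronic energy in the gas phase. Set against B3LYP-D3(BJ)/def2-SVP, M06-2X/6-311+G(d,p)//B3LYP-D3(BJ)/def2-SVP raises the barrier, counted from the separated molecules, by 4.3 kcal/mol, both in electronic energy in the gas phase.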